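Bonds to track in `C[C@@H](c1ccc(Cl)cc1)[CH:6]=[O+:9][BH-:8](C)C>>C[C@@H](c1ccc(Cl)cc1)[CH2:6][O:9][B:8](C)C`: H8-C6 has to be made, B8-H8 has to be broken. The step drawn here, read from left to right, is a hydride shift from boron to carbon in the Lewis adduct of a borane and a carbonyl compound.

Left of the arrow stands one molecule that carries both formal charges within itself: minus on B8, plus on O9. B8 has four bonds: two to methyl groups, one to H8 and one to O9. O9 has two neighbours, B8 and C6, and C6-O9 is drawn as a double bond. C6 is the carbonyl carbon of an aldehyde unit: besides O9 it bears its own hydrogen and one carbon substituent. That substituent is a stereocentre carrying a methyl group, a para-chlorophenyl group and a hydrogen. O9 is the one atom linking B8 and C6; those two have no direct bond as drawn. H8 starts on boron and has to end on C6.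

Besides the two bonds named at the start, C6-O9 drops to a single bond. B8-O9 is drawn as a single bond on both sides of the arrow.

The product carries no formal charges. C6 now bears two hydrogens, the former H8 among them, and B8 has three bonds, to its two methyl groups and to O9. The stereocentre next to C6 is drawn with the same configuration on both sides, and its methyl group, the para-chlorophenyl group and the chlorine on that ring take part in none of the drawn bond changes.

The geometries come from B3LYP-D3(BJ)/def2-SVP; the barriers, electronic energies in the gas phase, count from the reactant at its lowest located minimum. 0.0 kcal/mol: by so much this step's barrier moves from M06-2X/def2-TZVP, 11.5 kcal/mol, to ωB97M-V/def2-TZVP, 11.5 kcal/mol. Among the 120 steps of its class computed alike the median move is 0.0 kcal/mol; between -0.3 kcal/mol and +0.4 kcal/mol lie eight of ten: this step lies inside that span. Between M06-2X/def2-TZVP and ωB97M-V/def2-TZVP the class's median move is small, 0.0 kcal/mol: on a next step of this class computed alike it is the allowance that counts: 0.4 kcal/mol around the barrier at M06-2X/def2-TZVP with the median added, as in eight of ten or more of these steps. For this step the sum is 11.5 kcal/mol and the barrier at ωB97M-V/def2-TZVP 11.5 kcal/mol: 0.0 kcal/mol apart, within the allowance; with nothing added the two barriers lie 0.0 kcal/mol apart; this step is one of the 120 steps counted.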